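`Fc1cccc([N:2]=[N+:1]=[N-:7])c1.N#CC[CH:6]=[CH2:3]`

You asked what happens to the barrier of this azide cycloaddition when the group on C6 of the alkene is a methylseleno group in place of a cyanomethyl group.

Let us start with what the drawings show. The cyanomethyl member is `Fc1cccc([N:2]=[N+:1]=[N-:7])c1.N#CC[CH:6]=[CH2:3]>>N#CC[C@H:6]1[N:7]=[N:1][N:2](c2cccc(F)c2)[CH2:3]1`, and the methylseleno member is `Fc1cccc([N:2]=[N+:1]=[N-:7])c1.C[Se][CH:6]=[CH2:3]>>C[Se][C@@H:6]1[N:7]=[N:1][N:2](c2cccc(F)c2)[CH2:3]1`. The azide is `[N-:7]=[N+:1]=[N:2]c1cccc(F)c1` in both, with the fluorophenyl ring on N2 and with N7 as the terminal nitrogen. Two bonds form in each reaction, N2-C3 and N7-C6, and the product carries a ring of five atoms. C3 is the methylene end of the alkene. The group that varies stands on C6, an atom that gains a bond. In the cyanomethyl member a saturated carbon lies between C6 and the cyano group. In the methylseleno member the selenium atom is bonded to C6 itself, and the methyl group sits on selenium.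

From the structures alone, the forecaster reasoned that the cyanomethyl group would withdraw electrons inductively and would stay out of conjugation with the double bond. The forecaster argued that the selenium lone pairs would donate into the alkene and raise its occupied orbital. That orbital should then interact strongly with the electron-poor aryl azide. The selenium on C6 should also stabilize developing positive character in an asynchronous transition state. The forecaster concluded that the methylseleno member would have the lower barrier and guessed the size of the gap.

Unless something else is named, an energy here is an electronic energy at ωB97M-V/def2-TZVP on geometries from B3LYP-D3(BJ)/def2-SVP in the gas phase and a barrier is counted from the separated molecules. The blind forecast that the methylseleno member would have the lower barrier does not hold: the barrier in electronic energy above the separated molecules at ωB97M-V/def2-TZVP//B3LYP-D3(BJ)/def2-SVP in the gas phase for the cyanomethyl member, 18.4 kcal/mol, is lower than that for the methylseleno member, 21.0 kcal/mol. On the size of the gap, the blind forecast of 3.0 kcal/mol for the gap by which the methylseleno member would lie below the other, both barriers taken in electronic energy above the separated molecules at ωB97M-V/def2-TZVP//B3LYP-D3(BJ)/def2-SVP in the gas phase, came out 5.6 kcal/mol too large. In the calculation, the barrier in electronic energy above the separated molecules at ωB97M-V/def2-TZVP//B3LYP-D3(BJ)/def2-SVP in the gas phase of the methylseleno member lies 2.6 kcal/mol above that of the cyanomethyl member.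

Now look at each member's transition state, with the bonds taken one at a time. By bond order is meant the Wiberg bond order in the IAO basis, by charge the IAO charge, at B3LYP-D3(BJ)/def2-SVP. The transition state is early in both members. The bond to ask about is N7-C6, at the carbon that bears the group, and then N2-C3 at the methylene end. At the transition state of the methylseleno member, N2-C3 and N7-C6 are about equally far along. That is closer to synchronous than the forecaster expected. Setting the two members side by side, the two members are about the same in the mean share of their change in bond order that the two forming bonds have made, the charge on N2, the charge on N7, the charge on C3 and the synchronicity, all at the transition state. The remaining reacting atom is C6, the carbon that carries the varied group, and there the charge on C6 at the transition state of the methylseleno member, -0.28 e, is more negative than that at the transition state of the cyanomethyl member, -0.14 e.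

At the end of the step, with the ring closed, the reaction energy in electronic energy between the separate, relaxed molecules of the two sides at ωB97M-V/def2-TZVP//B3LYP-D3(BJ)/def2-SVP in the gas phase for the cyanomethyl member, -31.4 kcal/mol, and that for the methylseleno member, -31.4 kcal/mol, are about the same. Finally, set the gap from before beside a second pair of barriers: the barrier in electronic energy above the separated molecules at B3LYP-D3(BJ)/def2-SVP in the gas phase for the cyanomethyl member, 12.3 kcal/mol, is lower than that for the methylseleno member, 14.9 kcal/mol.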